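The bond that has to break in `c1ccc([C:4]2=[N:9][C@H:3](c3ccccc3)[CH2:7]2)cc1>>c1ccc([C:4](/[N:9]=[CH:3]\c2ccccc2)=[CH2:7])cc1` is C7-C3. As drawn, from left to right, this step is a four-electron ring opening of a 1-azetine. With C7-C3 broken, C7-C4 rises to a double bond, N9-C3 rises to a double bond and C4-N9 drops to a single bond. The reactant holds a ring of four atoms. A phenyl group stands on C4, a second phenyl group stands on C3 beside one hydrogen, and C7 is a methylene carbon with two hydrogens. The bond to be broken therefore joins a carbon that bears a phenyl group to a carbon that bears none. Both phenyl groups stay on their atoms, and the product is an open chain with C7, C4, N9 and C3 in a row and a double bond at each end of that row.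

These drawings leave several questions open. How long is C7-C3 at the saddle point? How far has the breaking bond come there, and how far have the three bonds that change in order? Where does the saddle point lie between reactant and product? What happens to the charge at the two ends of the breaking bond? How high is the barrier, and where does the step end?

The optimised structures have C7-C3 measuring 1.57 Å at the reactant end of the path and C7-C3 measuring 2.17 Å at the transition state. The bond orders are of Wiberg's kind, in the IAO basis and the charges are IAO charges, at B3LYP-D3(BJ)/def2-SVP. The breaking bond appears as C7-C3 with a bond order of 0.52 at the transition state, and C7-C3 stands at 48% of its change in bond order. The other three bonds in question appear as C7-C4 with a bond order of 1.29, N9-C3 with a bond order of 1.32 and C4-N9 with a bond order of 1.50. Along the path the bonds change in one stage. This is a central transition state.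

Now the two ends of the breaking bond. The methylene end has a charge of -0.29 e on C7 at the reactant end of the path and a charge of -0.35 e on C7 at the transition state. The end with the phenyl group has a charge of 0.02 e on C3 at the reactant end of the path and a charge of 0.06 e on C3 at the transition state.

The next question is the height of the barrier. Unless something else is named, an energy here is an electronic energy at ωB97M-V/def2-TZVP on geometries from B3LYP-D3(BJ)/def2-SVP in the gas phase, and a barrier is counted from the reactant at its lowest located minimum. In the calculation, the barrier in electronic energy above the reactant at its lowest located minimum in the gas phase, always with the saddle point and the minima on both sides as optimised at B3LYP-D3(BJ)/def2-SVP, comes to 34.9 kcal/mol at B3LYP-D3(BJ)/def2-SVP, 35.1 kcal/mol at B3LYP-D3(BJ)/6-31G(d), 33.7 kcal/mol at B3LYP-D3(BJ)/def2-TZVP, 40.5 kcal/mol at ωB97X-D/def2-TZVP and 39.6 kcal/mol at ωB97M-V/def2-TZVP. What do the surroundings do to this climb? Going from the gas phase to a conductor-like polarizable continuum model of acetonitrile at B3LYP-D3(BJ)/def2-SVP, in electronic energy, moves the barrier, counted from the reactant at its lowest located minimum, by 0.2 kcal/mol, which counts as about the same. Going from the gas phase to the SMD (solvation model based on density) continuum model of acetonitrile at B3LYP-D3(BJ)/def2-SVP, in electronic energy, raises the barrier, counted from the reactant at its lowest located minimum, by 1.2 kcal/mol. The end of the step is given by a reaction energy in electronic energy between the separate, relaxed molecules of the two sides at ωB97M-V/def2-TZVP//B3LYP-D3(BJ)/def2-SVP in the gas phase that comes to 1.8 kcal/mol.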